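`C[Si](C)(C)[N:2]=[N+:4]=[N-:5].COC(=O)C[C:7]#[CH:9]`

The one change sits on C7 of the alkyne: the (methoxycarbonyl)methyl member uses `C#CCC(=O)OC`, the 4-bromophenyl member uses `C#Cc1ccc(Br)cc1`, and both meet the same silyl azide, `C[Si](C)(C)N=[N+]=[N-]`. Drawn with labels, the (methoxycarbonyl)methyl member runs `C[Si](C)(C)[N:2]=[N+:4]=[N-:5].COC(=O)C[C:7]#[CH:9]>>COC(=O)C[c:7]1[n:5][n:4][n:2]([Si](C)(C)C)[cH:9]1`, and the 4-bromophenyl member runs `C[Si](C)(C)[N:2]=[N+:4]=[N-:5].Brc1ccc([C:7]#[CH:9])cc1>>C[Si](C)(C)[n:2]1[n:4][n:5][c:7](-c2ccc(Br)cc2)[cH:9]1`.

Where does that group stand relative to the reacting atoms? Reading the drawing, C7 and C9 are the two alkyne carbons, and each takes a bond to an end nitrogen of the azide. N5-C7 forms at the carbon that bears the varied group, and N2-C9 forms at the neighbouring carbon, which keeps its hydrogen. The varied group therefore stands directly on an atom that gains a bond. Silicon stays on N2 throughout.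

What does the change on C7 do to the barrier? For the energies here, unless something else is named, barriers are counted from the complex of the two partners and given in electronic energy, in the gas phase, at ωB97M-V/def2-TZVP//B3LYP-D3(BJ)/def2-SVP. In the calculation, from the (methoxycarbonyl)methyl member to the 4-bromophenyl member the barrier in electronic energy above the complex of the two partners at ωB97M-V/def2-TZVP//B3LYP-D3(BJ)/def2-SVP in the gas phase goes up by 1.5 kcal/mol, from 25.6 kcal/mol to 27.1 kcal/mol.

The next bond to ask about is N5-C7, at the carbon that carries the group, and then its partner N2-C9. Which of the two has come further at each transition state? For the measures of bond change and charge, the charges are IAO charges and the bond orders are of Wiberg's kind, in the IAO basis, at B3LYP-D3(BJ)/def2-SVP. Turning to the ester-bearing alkyne, at the transition state of the (methoxycarbonyl)methyl member, N2-C9 and N5-C7 are about equally far along. Turning to the aryl alkyne, at the transition state of the 4-bromophenyl member, N2-C9 and N5-C7 are about equally far along.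

Does the change on C7 reach the progress of these bonds, or the charges on the four atoms that join? Setting the two saddle points side by side, the two members are about the same in the share of its change in bond order that N2-C9 has made, the share of its change in bond order that N5-C7 has made, the charge on N2, the charge on N5, the charge on C9 and the charge on C7, all at the transition state.

And how far along the path do they stand? The transition state is early in both members.

Where does the step end? Each path closes a ring that holds silicon on N2 and the varied group on C7, `COC(=O)Cc1cn([Si](C)(C)C)nn1` in one case and `C[Si](C)(C)n1cc(-c2ccc(Br)cc2)nn1` in the other. Comparing these two end points, the reaction energy in electronic energy between the minima at the two ends of the path at ωB97M-V/def2-TZVP//B3LYP-D3(BJ)/def2-SVP in the gas phase for the (methoxycarbonyl)methyl member, -65.0 kcal/mol, is lower than that for the 4-bromophenyl member, -63.7 kcal/mol.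

How far does the effect on the barrier hang on the level of theory? The (methoxycarbonyl)methyl member has a 22.2 kcal/mol barrier in electronic energy above the complex of the two partners at B3LYP-D3(BJ)/def2-SVP in the gas phase for the (methoxycarbonyl)methyl member. The 4-bromophenyl member has a 24.0 kcal/mol barrier in electronic energy above the complex of the two partners at B3LYP-D3(BJ)/def2-SVP in the gas phase for the 4-bromophenyl member.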